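`CC[N:7]([SiH3:9])[C:3](C)=[O:1]>>CC/[N:7]=[C:3](\C)[O:1][SiH3:9]`

`C[C:3](=[O:1])[N:7](c1cccc(F)c1)[SiH3:9]>>C/[C:3]([O:1][SiH3:9])=[N:7]\c1cccc(F)c1`

Read from left to right, both reactions drawn here are of one class: each is a 1,3-shift of a silyl group from nitrogen to oxygen.

One group separates the two structures: N7 carries an ethyl group in the ethyl member and a 3-fluorophenyl ring in the 3-fluorophenyl member. That group sits directly on N7, which is itself a reacting atom. In the ring, the fluorine stands meta to the ring carbon bonded to N7. The rest of the drawing is shared. Each starting molecule is an acetamide with a silyl group on nitrogen: C3 carries a methyl group, is double-bonded to O1 and single-bonded to N7, and N7 also holds Si9, the silicon of the silyl group, which bears three hydrogens. The bond changes are alike in both members. Si9-O1 forms and Si9-N7 breaks. N7-C3 rises to a double bond, and C3-O1 drops to a single bond. Each product is a silyl imidate: C3 keeps its methyl group, O1 links C3 to Si9, and N7, double-bonded to C3, carries the ethyl group in the ethyl member's product and the 3-fluorophenyl ring in the 3-fluorophenyl member's product.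

The zero of both barriers is the reactant at its lowest located minimum; two barriers that lie 1.0 kcal/mol or less apart count as too close to call; all barriers here are electronic energies from one level, B3LYP-D3(BJ)/def2-SVP; one set of geometries, from the gas phase, serves both media.

For the ethyl member the barrier in the gas phase is 13.6 kcal/mol, for the 3-fluorophenyl member it is 12.2 kcal/mol; the 3-fluorophenyl member's is the lower by 1.4 kcal/mol.

In a conductor-like polarizable continuum model of acetonitrile one finds a barrier of 13.8 kcal/mol for the ethyl member and of 12.3 kcal/mol for the 3-fluorophenyl member: the two lie 1.5 kcal/mol apart, and the 3-fluorophenyl member has the lower barrier.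

The change from the gas phase to the conductor-like model of acetonitrile moves the ethyl member's barrier by +0.2 kcal/mol and the 3-fluorophenyl member's by +0.1 kcal/mol; taken as the 3-fluorophenyl member's barrier less the ethyl member's, the gap is -1.4 kcal/mol in the gas phase and -1.5 kcal/mol in the conductor-like model of acetonitrile, a move of 0.1 kcal/mol.

For the 244 pairs counted in this class, which 171 reactions make up, a barrier's move has a median size of 0.8 kcal/mol, a gap's move one of 0.2 kcal/mol, and eight of ten gaps move by no more than 0.5 kcal/mol; where the gap is called in the gas phase, in 162 pairs, the order holds in the conductor-like model of acetonitrile in 152, turns in none and is too close to call in 10; the count takes in this pair too.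

Turning to a further pair of the class, take the gap in the gas phase as the estimate of the gap in the conductor-like model of acetonitrile, usually to within 0.5 kcal/mol; a single barrier is another matter: its median move, 0.8 kcal/mol, is at least twice the gap's, 0.2 kcal/mol; what is counted is what the change of medium does to a pair's gap, not the error of the continuum model.

Worked on this pair: a move of 0.1 kcal/mol, within the allowance of 0.5 kcal/mol; the 3-fluorophenyl member has the lower barrier in the gas phase and in the conductor-like model of acetonitrile alike: the order holds.

How often such an estimate holds was counted on some computed cases of the class; for further cases it may hold less often.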